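Exam question: trace `c1ccc([C:9]#[N+:6][S-:1])cc1.COC[C:2](C)=[CH2:5]>>COC[C@@:2]1(C)[S:1][N:6]=[C:9](c2ccccc2)[CH2:5]1` along its path, from the reactant end to the product end, and say where the transition state lies and how high the barrier is.

Two bonds have to be made, C9-C5 and S1-C2, and none has to be broken outright. C5-C2 drops to a single bond, and C9-N6, drawn as a triple bond on the left, is drawn as a double bond on the right. In `[S-:1][N+:6]#[C:9]c1ccccc1` a phenyl ring stands on C9, and the chain runs from C9 through N6 to S1, with a formal positive charge on N6 and a formal negative charge on S1. In `[CH2:5]=[C:2](C)COC` the double bond joins the methylene end C5 to C2, and C2 carries a methyl group and a methoxymethyl group. The new bonds tie the two ends of that chain to the two ends of that double bond. The product `COC[C@:2]1(C)[CH2:5][C:9](c2ccccc2)=[N:6][S:1]1` holds a five-membered ring. Its atoms run S1, N6, C9, C5, C2 and back to S1. The formal charges on N6 and S1 are gone there, C5 has become a methylene group between C9 and C2, and C2 has four different neighbours, so it is a stereocentre. As drawn, from left to right, this step is a 1,3-dipolar cycloaddition of a nitrile sulfide to an alkene.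

Throughout this answer, unless something else is named, barriers are counted from the complex of the two partners and given in electronic energy, in the gas phase, at B3LYP-D3(BJ)/def2-SVP, and bond orders are Wiberg bond orders in the IAO basis.

The atoms to look at are C9 and C5 on one side, S1 and C2 on the other. On the computed path, at 1% of the stretch of the path in which the bonds change, the electronic energy at B3LYP-D3(BJ)/def2-SVP in the gas phase is 7.3 kcal/mol above the complex of the two partners, with C9-C5 at 2.66 Å (bond order 0.05), S1-C2 at 3.09 Å (0.05).

Where does the transition state lie? The transition state comes at 34% of the stretch of the path in which the bonds change. How high is the barrier? In the calculation the step has a barrier that comes to 12.1 kcal/mol in electronic energy above the complex of the two partners at B3LYP-D3(BJ)/def2-SVP in the gas phase. Beside it stands a barrier that comes to 15.0 kcal/mol in electronic energy above the complex of the two partners at ωB97M-V/def2-TZVP//B3LYP-D3(BJ)/def2-SVP in the gas phase. Is this transition state early or late? Early or late is judged here by the bond orders: on average the two forming bonds have come 26% of their way at the transition state (early under 40%, late over 60%), which makes it early; the place on the way, in per cent of the stretch, is a second measure. Along the path the bonds change in one stage.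

Look again at C9-C5 and S1-C2. Then, at 98% of the stretch of the path in which the bonds change, the electronic energy at B3LYP-D3(BJ)/def2-SVP in the gas phase is 26.5 kcal/mol below the complex of the two partners, with C9-C5 at 1.55 Å (bond order 0.97), S1-C2 at 2.13 Å (0.83). At 98% of that stretch the path is not yet at its end: the energy there lies 9.8 kcal/mol above the minimum at the product end of the path. The calculation gives a reaction energy of -36.3 kcal/mol in electronic energy between the minima at the two ends of the path at B3LYP-D3(BJ)/def2-SVP in the gas phase. This step's reaction energy is better taken from ωB97M-V/def2-TZVP, which on the same geometries gives -45.5 kcal/mol.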